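`CO[C:5](C)=[C:6]=O.FC(F)C[CH:7]=[O:2]>>CO[C@@:5]1(C)[C:6](=O)[O:2][C@@H:7]1CC(F)F`

`CC(C)[C:5](C)=[C:6]=O.FC(F)C[CH:7]=[O:2]>>CC(C)[C@:5]1(C)[C:6](=O)[O:2][C@H:7]1CC(F)F`

The two reactions drawn here belong to one class: read from left to right, each is a [2+2] cycloaddition of a ketene with a carbonyl compound to a beta-lactone.

Same in both: the aldehyde, with C7 as its carbonyl carbon, O2 as its carbonyl oxygen, and a hydrogen and a difluoroethyl chain on C7. Same too is the ketene skeleton: C5 doubly bonded to C6, C6 doubly bonded to an oxygen of its own, and a methyl group on C5. In both reactions two bonds form, C5-C7 and C6-O2. C5-C6 drops to a single bond, and C7-O2 drops to a single bond.

The one group that is changed is the other substituent on C5: a methoxy group, bound through its oxygen, in the methoxy member, and an isopropyl group, bound through its central carbon, in the isopropyl member. That group sits directly on a reacting atom: C5 is one end of the new C5-C7 bond, and it keeps the group in the product.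

Each product holds a four-membered ring, a beta-lactone. The ring atoms are C5, C6, O2 and C7, and C6 stays doubly bonded to its own oxygen outside the ring. In each product, C5 carries the methyl group and the changed group, and C7 carries the hydrogen and the difluoroethyl chain.

The level B3LYP-D3(BJ)/def2-SVP and the gas phase hold for every barrier here; one set of geometries, from B3LYP-D3(BJ)/def2-SVP, serves both kinds of energy, and the harmonic frequencies come from there too; a barrier means, for both members, the height above the separated molecules; at 1.0 kcal/mol or less a gap counts as too close to call; a free energy here means 298.15 K and an ideal gas at 1 atm for every molecule; two freely moving molecules have become one body at the saddle point, which trades translation and rotation for vibration, and the free energy counts this trade where the electronic energy does not. In electronic energy the barrier is 9.2 kcal/mol for the methoxy member and 18.7 kcal/mol for the isopropyl member; the gap is 9.5 kcal/mol, and the lower barrier is the methoxy member's. In free energy one finds a barrier of 24.9 kcal/mol for the methoxy member and of 35.1 kcal/mol for the isopropyl member: the methoxy member has the lower one, by 10.2 kcal/mol. With the change of the kind of energy the methoxy member's barrier moves by +15.7 kcal/mol and the isopropyl member's by +16.4 kcal/mol: the gap (the isopropyl member's barrier less the methoxy member's) goes from +9.5 kcal/mol to +10.2 kcal/mol and so moves by 0.7 kcal/mol. Among 461 counted pairs that 357 reactions of the class form, a gap moves by 0.3 kcal/mol in the median where a barrier moves by 14.1 kcal/mol (sizes alone), and by 0.8 kcal/mol or less in eight pairs of ten; the order that is called in electronic energy, in 338 pairs, stands in free energy in 325, is turned round in none and is too close to call in 13; this pair is one of those counted. As for a further pair of this class, the gap in free energy is usually found within 0.8 kcal/mol of the gap in electronic energy; the barriers themselves move at least twice as far: 14.1 kcal/mol in the median against 0.3 kcal/mol; the 0.8 kcal/mol comes from the spread of the gaps' moves and holds nothing of the error of the harmonic treatment. Worked on this pair: a move of 0.7 kcal/mol, within the 0.8 kcal/mol that eight of ten keep; and the order stands: the lower barrier is the methoxy member's in electronic energy and in free energy.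

How often such an estimate holds was counted on some computed cases of the class; for further cases it may hold less often.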